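`COC(=O)[C:2](C)=[N+:5]=[N-:8].N#C[C:1]#[CH:6]>>COC(=O)[C@:2]1(C)[N:5]=[N:8][CH:6]=[C:1]1C#N`

`C[C:2](c1ccccc1)=[N+:5]=[N-:8].N#C[C:1]#[CH:6]>>C[C@:2]1(c2ccccc2)[N:5]=[N:8][CH:6]=[C:1]1C#N`

Each of the two reactions drawn here, read from left to right, is a 1,3-dipolar cycloaddition of a diazo compound to an alkyne.

The alkyne partner stays the same in both reactions: a carbon-carbon triple bond, C1-C6, with a cyano group on C1 and a hydrogen on C6. Also common to both is the diazo unit of C2, N5 and N8, with a methyl group on C2. N5 is the central nitrogen and carries the formal plus charge; N8 is the end nitrogen and carries the formal minus charge. In the methoxycarbonyl member, C2 bears a methoxycarbonyl group. In the phenyl member, C2 bears a phenyl ring. That group is the one change between the two, and it sits directly on C2, an atom that gains a new bond. Two bonds form in each reaction: C2-C1 and N8-C6. No bond breaks outright. C2-N5 drops to a single bond, and C1-C6 goes from a triple bond to a double bond. Each product is a five-membered ring running C2, N5, N8, C6, C1, with a nitrogen-nitrogen double bond, the cyano group still on C1 and the hydrogen still on C6. C2 ends as a ring carbon with four single bonds, holding the methyl group and the varied group.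

Gaps of 1.0 kcal/mol or less are left uncalled; the barriers are given in electronic energy, all of them at B3LYP-D3(BJ)/def2-SVP; for either member a barrier is the height above the separated molecules; one set of geometries, from the gas phase, serves both media. The barriers in the gas phase are 10.4 kcal/mol for the methoxycarbonyl member and 5.8 kcal/mol for the phenyl member; the phenyl member's is the lower by 4.6 kcal/mol. In a conductor-like polarizable continuum model of acetonitrile, the methoxycarbonyl member has a barrier of 11.6 kcal/mol and the phenyl member one of 6.6 kcal/mol; between the two lies a gap of 5.0 kcal/mol, the phenyl member being the lower. The barriers move by +1.2 kcal/mol for the methoxycarbonyl member and by +0.8 kcal/mol for the phenyl member between the gas phase and the conductor-like model of acetonitrile; taken as the phenyl member's barrier less the methoxycarbonyl member's, the gap is -4.6 kcal/mol in the gas phase and -5.0 kcal/mol in the conductor-like model of acetonitrile, a move of 0.4 kcal/mol. Over 326 counted pairs, made of 312 reactions of this class, the sizes of the moves have these medians: 1.5 kcal/mol for a barrier, 0.6 kcal/mol for a gap; for eight of ten gaps the move is 1.4 kcal/mol or less; where the gap is called in the gas phase, in 225 pairs, the order holds in the conductor-like model of acetonitrile in 203, turns in 1 and is too close to call in 21; this pair is one of those counted. Turning to a further pair of the class, the gap in the conductor-like model of acetonitrile is estimated as the gap in the gas phase, plus or minus 1.4 kcal/mol in eight cases of ten; a barrier by itself moves by 1.5 kcal/mol in the median, at least twice as far as a gap (0.6 kcal/mol); these numbers are on the change of medium alone, not on how true the continuum model is. Here the gap moves by 0.4 kcal/mol, which is within the allowance of 1.4 kcal/mol; and the order stands: the lower barrier is the phenyl member's in the gas phase and in the conductor-like model of acetonitrile.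

How often such an estimate holds was counted on some computed cases of the class; for further cases it may hold less often.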